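Look at the two molecules with me, and start where the forecaster started. The forecaster thought at once of a cycloaddition governed by the match between a filled pi orbital on the four-carbon piece and an empty pi orbital on the vinyl ketone. The forecaster reasoned that the trifluoromethyl ketone group would pull density out of the vinyl unit. It reasoned that this would push the empty orbital down in energy, and that the barrier should therefore be low for a cycloaddition of this type in the gas phase. The forecaster also expected the terminal vinyl carbon to carry the largest share of that empty orbital. From that it expected the new bond at the terminal carbon to be the shorter of the two at the saddle point, and it expected the bond at the carbon bearing the acyl group to be the longer one. What about the place of the saddle point along the path? The forecaster argued that a low barrier joined to a strongly exothermic reaction should put it early, and that both new bonds should still be long there.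

Now you need names for what you are looking at. In the calculation partner A is `[CH2:8]=[CH:9][CH:4]=[CH2:5]`, which bears C4, C5, C8 and C9, and partner B is `[CH2:2]=[CH:1]C(=O)C(F)(F)F`, which bears C1 and C2. Read the drawn structures: C8-C2 forms and C5-C1 forms, and with them a cyclohexene ring closes. C8-C9 drops to a single bond, C4-C5 drops to a single bond, C2-C1 drops to a single bond, and C9-C4 rises to a double bond. The product is `O=C([C@H]1CC=CCC1)C(F)(F)F`. At the transition state the reacting atoms form a ring of six atoms, in the exo arrangement, with the ketone's carbonyl group s-cis to the C2-C1 double bond.

Where do the new bonds stand at the saddle point? Take the bond at the terminal vinyl carbon. The optimised structure has C8-C2 at 2.04 Å at the transition state. On that distance, the forecast of 2.10 Å for C8-C2 came out 0.06 Å too long, which counts as a hit. Turn to the other new bond, the one at C1, the carbon that bears the acyl group. Here the geometry shows C5-C1 at 2.63 Å. The forecast of 2.48 Å for C5-C1 came out 0.15 Å too short, which counts as a hit.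

How do the orbitals of the two molecules lie? You can read it from the two gaps: the gap from the HOMO of partner A to the LUMO of partner B at B3LYP-D3(BJ)/def2-SVP, 3.9 eV, is smaller than the gap from the HOMO of partner B to the LUMO of partner A at B3LYP-D3(BJ)/def2-SVP, 6.9 eV. Charge moves as well, and a word on definitions comes before it: by bond order is meant the Wiberg bond order in the IAO basis, by charge the IAO charge, at B3LYP-D3(BJ)/def2-SVP. With that settled, partner A has given up 0.17 e of charge at the transition state.

How high is the climb? A convention comes before any energy: the level is ωB97M-V/def2-TZVP//B3LYP-D3(BJ)/def2-SVP in the gas phase and the energies are given in electronic energy, unless something else is named; a barrier is counted from the separated molecules. What does it cost to bend each molecule into shape, and what comes back? At the level of the geometry, the 16.4 kcal/mol of electronic energy to distort partner A, the 10.2 kcal/mol of electronic energy to distort partner B and the electronic interaction energy of -20.0 kcal/mol between them add up to the barrier of 6.6 kcal/mol in electronic energy above the separated molecules at B3LYP-D3(BJ)/def2-SVP in the gas phase. With the energy refined on that same geometry, the calculation arrives at a barrier in electronic energy above the separated molecules at ωB97M-V/def2-TZVP//B3LYP-D3(BJ)/def2-SVP in the gas phase that comes to 14.3 kcal/mol. Set the two values side by side: the blind forecast of 12.5 kcal/mol for the barrier in electronic energy above the separated molecules at ωB97M-V/def2-TZVP//B3LYP-D3(BJ)/def2-SVP in the gas phase came out 1.8 kcal/mol too low, which counts as a hit.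

What lies on the far side of the saddle point? The ring closure comes with a -46.5 kcal/mol reaction energy in electronic energy between the separate, relaxed molecules of the two sides at ωB97M-V/def2-TZVP//B3LYP-D3(BJ)/def2-SVP in the gas phase.

One question is left: how far along are the two new bonds at the top? In terms of bond order, C8-C2 has covered 46% of the way to its product bond order at the transition state, and C5-C1 has covered 21% of the way to its product bond order. For the pair, the two forming bonds have made 34% of their change in bond order on average. As to the place of the saddle point on the path, the blind forecast that the transition state would be early holds: the saddle point is early.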